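`C=[CH:4][CH:1]=O.N[OH:6]`

The ring to keep in view: at the saddle point the reacting atoms C1, C4, H6 and O6 form a ring of four atoms, in this reaction: `C=[CH:4][CH:1]=O.N[OH:6]>>C=[CH2:4].N[O:6][CH:1]=O`. A carbon-hydrogen bond forms, a carbon-oxygen bond forms, a carbon-carbon bond breaks and a hydrogen-oxygen bond breaks: this pattern the step shares with the other members of its class, steps that start from two molecules, all from a public data set, all recomputed at one level. Membership goes by the changing bonds and by which of them share an atom, not by what else the molecules bear; the largest member has 10 non-hydrogen atoms.

Now this step. One molecule is acrolein, `C=[CH:4][CH:1]=O`, and the other is hydroxylamine, `N[OH:6]`. In acrolein, C4 is the inner alkene carbon: it bears one hydrogen, a double bond to the methylene end, and a single bond to C1. C1 is the aldehyde carbon: besides C4 it bears one hydrogen and a double bond to oxygen. In hydroxylamine, O6 is the hydroxyl oxygen: it bears H6 and a single bond to the amino nitrogen.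

Each molecule loses one bond. C1-C4 breaks, which parts the alkene carbon from the aldehyde carbon. O6-H6 breaks, which takes the hydroxyl hydrogen off O6. Each new bond joins an atom of acrolein to an atom of hydroxylamine: H6-C4 forms at the alkene carbon, and O6-C1 forms at the aldehyde carbon. What is new in the products: C4 now bears two hydrogens beside its double bond, in ethene, `C=[CH2:4]`, and C1 now bears O6 where it bore C4, in the formate ester of hydroxylamine, `NOC=O`.

In this class two molecules meet at the saddle point; level, geometries and harmonic frequencies: B3LYP-D3(BJ)/def2-SVP; ideal gases, 298.15 K, 1 atm each; barriers count from the separated molecules. From electronic to Gibbs free energy a barrier adds three changes: zero-point energy, thermal enthalpy, and entropy times minus the temperature. The electronic barrier of this step, 55.0 kcal/mol, becomes 64.0 kcal/mol in free energy: the correction amounts to +9.0 kcal/mol. +12.1 kcal/mol is the entropy term by itself: where two molecules moved and turned freely, one unit does so at the saddle point, and the rest has become vibration. Four in five of 66 counted steps of the class show a correction from +6.5 kcal/mol to +9.8 kcal/mol, median +7.8 kcal/mol; this step's correction lies inside that range. An estimate for a further step of the class: its electronic barrier and 7.8 kcal/mol on top, give or take 2.0 kcal/mol; at least four counted steps in five bear that out. Checked on this step itself: 62.8 kcal/mol from the rule, 64.0 kcal/mol from the calculation, a distance of 1.2 kcal/mol, inside the margin. On the same geometries the more reliable ωB97M-V/def2-TZVP gives this step an electronic barrier of 63.3 kcal/mol.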